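At the reactant end of the path stand two molecules, and their structures are what there is to read. The step as drawn is `FC(F)[C:1]#[N+:9][S-:3].CC/[CH:2]=[CH:5]/C=O>>CC[C@@H:2]1[S:3][N:9]=[C:1](C(F)F)[C@H:5]1C=O`.

The molecule on the left of the plus sign is a chain of three atoms, C1, N9 and S3, with a difluoromethyl group on C1. C1 is joined to N9 by a triple bond, N9 carries a formal positive charge, and S3, bonded to N9, carries a formal negative charge. The molecule on the right of the plus sign is an aldehyde with a double bond between C5 and C2. C2 bears an ethyl group, and C5 bears the formyl group. The alkene is drawn trans.

As drawn, from left to right, this step is a 1,3-dipolar cycloaddition of a nitrile sulfide to an alkene.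

Which bonds have to change? Comparing the two sides of the arrow, C1-C5 and S3-C2 are the two new bonds. S3 joins the carbon with the ethyl group, and C1 joins the carbon with the formyl group. C5-C2 drops to a single bond, and C1-N9 is drawn triple on the left side and double on the right. The drawn product has a ring of five atoms. Going round it, one meets C2, S3, N9, C1 and C5, and the nitrogen keeps its link to the sulfur.

What do the atoms that have to meet look like on the climb? Two conventions come in here, ahead of any number. The level is B3LYP-D3(BJ)/def2-SVP in the gas phase and the energies are given in electronic energy, unless something else is named; a barrier is counted from the complex of the two partners. Bond orders are Wiberg bond orders in the IAO basis and charges are IAO charges.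

The place to look in the molecule is the pair C1 and C5 and the pair S3 and C2. 27% into the stretch of the path in which the bonds change, the electronic energy at B3LYP-D3(BJ)/def2-SVP in the gas phase stands at 9.3 kcal/mol above the complex of the two partners; C1-C5 is 2.41 Å long (bond order 0.13), S3-C2 is 2.83 Å long (0.18).

How high is the barrier on this path? The calculation gives a barrier in electronic energy above the complex of the two partners at B3LYP-D3(BJ)/def2-SVP in the gas phase that comes to 10.4 kcal/mol. Beside it stands a barrier in electronic energy above the complex of the two partners at ωB97M-V/def2-TZVP//B3LYP-D3(BJ)/def2-SVP in the gas phase that comes to 11.7 kcal/mol.

Where on the path does this summit stand? The transition state comes at 38% of the stretch of the path in which the bonds change. Judged by how far the bond changes have come, the transition state is early.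

In how many stages does the path run? The path runs in one stage.

Do the two new bonds change together or one after the other? S3-C2 and C1-C5 are about equally far along at the transition state. Each new bond also has a mark of its own on the stretch. C1-C5 is half changed at 53% of the stretch of the path in which the bonds change. S3-C2 is half changed at 53% of that stretch.

Past the summit, the same two pairs of atoms are the place to look once more. 74% into the stretch of the path in which the bonds change, the electronic energy at B3LYP-D3(BJ)/def2-SVP in the gas phase stands at 7.4 kcal/mol below the complex of the two partners; C1-C5 is 1.72 Å long (bond order 0.80), S3-C2 is 2.40 Å long (0.71). At 74% of that stretch the path is not yet at its end: the energy there lies 26.4 kcal/mol above the minimum at the product end of the path. The step has a -33.8 kcal/mol reaction energy in electronic energy between the minima at the two ends of the path at B3LYP-D3(BJ)/def2-SVP in the gas phase. For steps of this kind the more reliable ωB97M-V/def2-TZVP puts the reaction energy about 10 kcal/mol lower than B3LYP-D3(BJ)/def2-SVP does, which would make it about -44 kcal/mol for this step.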